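I start from the drawing: `FC(F)(F)[C@@H:4]([C@H:1](F)[CH:8]=[CH2:5])[CH:9]=[CH2:2]>>FC(F)(F)/[CH:4]=[CH:9]\[CH2:2][CH2:5]/[CH:8]=[CH:1]/F`. At first sight the forecaster pictured a cyclic array of six carbons: C1, C8, C5 and C4, C9, C2.

The step drawn here, read from left to right, is a Cope rearrangement.

I read the structures before anything else. C1 carries a fluorine. C4 carries the trifluoromethyl group. C5 and C2 are plain methylene ends. C1-C4 breaks. C5-C2 forms. C8-C1 rises to a double bond. C4-C9 rises to a double bond. C5-C8 drops to a single bond. C9-C2 drops to a single bond. The reacting atoms form a ring of six atoms, and the shape is a boat.

Now I follow the forecast, one step at a time. The forecaster reasoned that both substituents would withdraw electrons. It expected both to sit where radical or partial positive character builds up. It thought the fluorine lone pairs could donate into a centre that grows short of electrons. The forecaster inferred that C1-C4 should be stretched at the saddle point. It pictured some character of two separate allyl fragments there. It expected C5-C2 between the unsubstituted ends to be less developed.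

Then the barrier. The forecaster judged the boat disfavoured against the chair since C8 and C9 would come close to each other. It started from its estimate for the unsubstituted diene. The forecaster argued that the trifluoromethyl group next to the fluorinated carbon would raise the energy of the reactant. It reasoned that this and the substituents on the breaking carbons should trim the barrier a little.

Last, the look of the saddle point. The forecaster concluded that bond breaking would be more advanced than bond making and that both would be partial. It concluded that the transition state would be central.

Now I need an energy. What follows is electronic energy at ωB97M-V/def2-TZVP on geometries from B3LYP-D3(BJ)/def2-SVP in the gas phase, with each barrier counted from the reactant at its lowest located minimum, wherever nothing else is named.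

How high is the climb? The calculation gives a barrier of 47.7 kcal/mol in electronic energy above the reactant at its lowest located minimum at ωB97M-V/def2-TZVP//B3LYP-D3(BJ)/def2-SVP in the gas phase. The blind forecast of 38.0 kcal/mol for the barrier in electronic energy above the reactant at its lowest located minimum at ωB97M-V/def2-TZVP//B3LYP-D3(BJ)/def2-SVP in the gas phase was 9.7 kcal/mol too low.

Next comes a reaction energy that comes to 1.2 kcal/mol in electronic energy between the reactant and the product, each at its lowest located minimum at ωB97M-V/def2-TZVP//B3LYP-D3(BJ)/def2-SVP in the gas phase.

Now the forming bond. The optimised structure has C5-C2 measuring 2.26 Å at the transition state. The forecast of 2.12 Å for C5-C2 was 0.14 Å too short, which counts as a hit.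

Now the breaking bond. It begins with C1-C4 measuring 1.55 Å at the reactant end of the path. The saddle point has C1-C4 measuring 2.27 Å at the transition state. The forecast of 2.30 Å for C1-C4 was 0.03 Å too long, which counts as a hit.

How far has each bond come? The bond orders are of Wiberg's kind, in the IAO basis and the charges are IAO charges, at B3LYP-D3(BJ)/def2-SVP. At the saddle point I find a bond order of 0.36 for C5-C2 at the transition state and a bond order of 0.35 for C1-C4. The same structure has a bond order of 1.42 for C8-C1 and a bond order of 1.43 for C4-C9. I also read a bond order of 1.50 for C5-C8 and a bond order of 1.50 for C9-C2.

C5-C2 has made 37% of its change in bond order, and C1-C4 has made 64% of its change in bond order. At the transition state, C5-C2 is less advanced than C1-C4. I note a synchronicity of 0.73 at the transition state. Along the path the bonds change in one stage. The two forming and breaking bonds have made 50% of their change in bond order on average at the transition state. The blind forecast that the transition state would be central holds: the saddle point is central.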